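`C=[C:1](C)[O:8]/[CH:7]=[C:5](\C)O`

The bonds to be made and broken, C5-C1 and C1-O8, stand in the labelled reaction `C=[C:1](C)[O:8]/[CH:7]=[C:5](\C)O>>C=[C:1](C)[C@:5](C)(O)[CH:7]=[O:8]`. The class of this step gathers steps that start from one molecule, drawn from a public data set and recomputed at one level, in each of which, as here, a carbon-carbon bond forms, a carbon-oxygen bond breaks, a carbon-oxygen single bond becomes a double bond and a carbon-carbon double bond becomes a single bond. For the class it counts which bonds change and which of them share an atom, nothing else in the molecule; no member has more than 10 non-hydrogen atoms.

The reactant is one open-chain molecule, an ether whose oxygen O8 links two alkene carbons, C1 and C7. C1 carries a methyl group and a terminal methylene group, the latter through a double bond. C7 carries one hydrogen and is double-bonded to C5, and C5 carries a methyl group and a hydroxyl group. Across that double bond, O8 and the methyl group on C5 stand cis as drawn. In the reactant, C1 and C5 are linked through the chain of O8 and C7. In the step, C5-C1 forms and C1-O8 breaks. C7-O8 rises to a double bond, and C5-C7 drops to a single bond. At the saddle point, C1, O8, C7 and C5 make up a ring of four atoms. New in the product is a fully substituted stereocentre at C5, which now bears the methyl group, the hydroxyl group, C1 and C7. C7 is now a formyl carbon with O8 as its carbonyl oxygen, and C1 now bears C5 in place of O8.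

The two barriers are taken from the minimum at the reactant end of the path; one level serves throughout, B3LYP-D3(BJ)/def2-SVP in the gas phase, for geometries and harmonic frequencies too; in this class one molecule passes through the saddle point. To the electronic barrier is added the change in zero-point energy, the energy that a molecule's vibrations keep even at absolute zero. With zero-point energy the barrier of this step reads 67.7 kcal/mol, in electronic energy 69.8 kcal/mol: they differ by the correction, -2.1 kcal/mol. Four in five of 79 counted steps of the class show a correction from -3.1 kcal/mol to -1.4 kcal/mol, median -2.3 kcal/mol; this step's correction lies inside that range. On a further step of the class take 2.3 kcal/mol off the electronic barrier and keep a margin of 0.9 kcal/mol: that held in at least four of five counted steps. Here: 69.8 kcal/mol less 2.3 kcal/mol leaves 67.5 kcal/mol, against 67.7 kcal/mol computed: 0.2 kcal/mol apart, inside the margin.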